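Read from the drawn structures, the diene `[CH2:1]=[CH:9][C:6](=[CH2:8])OC(C)=O` carries an acetoxy group on C6, an inner carbon of its four-carbon chain, while its two ends, C1 and C8, are unsubstituted methylene carbons. Its partner `[CH2:4]=[C:2](Br)C=O` has both a bromine atom and a formyl group on C2, and C4 is a plain methylene end. In the product `CC(=O)O[C:6]1=[CH:9][CH2:1][C@:2](Br)(C=O)[CH2:4][CH2:8]1` two new bonds are drawn, C1-C2 forms and C8-C4 forms, so a six-membered carbocycle closes. In the same step C9-C6 rises to a double bond, and each of C1-C9, C6-C8 and C2-C4 drops to a single bond. The doubly substituted carbon C2 thereby joins the diene end C1, which is remote from the acetoxy-bearing C6, and becomes a quaternary stereocentre.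

At the saddle point the reacting atoms form a ring of six atoms, with the diene s-cis and an endo arrangement. The saddle point and the minima on both sides were optimised at B3LYP-D3(BJ)/def2-SVP in the gas phase, and every other level discussed is a single point on those structures. What this case can show is therefore limited to one question with several parts. How high is the barrier at the geometry's own level, what does each of the other levels give for it, and by how much does each differ?

A convention is needed before any energy is quoted: unless something else is named, an energy here is an electronic energy at B3LYP-D3(BJ)/def2-SVP in the gas phase, and a barrier is counted from the separated molecules. On the geometry's own surface the calculation finds a 5.3 kcal/mol barrier in electronic energy above the separated molecules at B3LYP-D3(BJ)/def2-SVP in the gas phase, alongside a reaction energy in electronic energy between the separate, relaxed molecules of the two sides at B3LYP-D3(BJ)/def2-SVP in the gas phase that comes to -49.8 kcal/mol.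

Taking away the dispersion correction while keeping the basis set leaves a 15.5 kcal/mol barrier in electronic energy above the separated molecules at B3LYP/def2-SVP//B3LYP-D3(BJ)/def2-SVP in the gas phase. For the correction itself, at B3LYP-D3(BJ)/def2-SVP, in electronic energy, the D3(BJ) dispersion term lowers the barrier, counted from the separated molecules, by 10.3 kcal/mol.

Next the basis set is exchanged, and the single points yield a 4.8 kcal/mol barrier in electronic energy above the separated molecules at B3LYP-D3(BJ)/6-31G(d)//B3LYP-D3(BJ)/def2-SVP in the gas phase. As for the shift, set against B3LYP-D3(BJ)/def2-SVP, B3LYP-D3(BJ)/6-31G(d)//B3LYP-D3(BJ)/def2-SVP moves the barrier, counted from the separated molecules, by 0.5 kcal/mol, which counts as about the same, both in electronic energy in the gas phase.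

The remaining level comes out with a 9.3 kcal/mol barrier in electronic energy above the separated molecules at ωB97X-D/def2-SVP//B3LYP-D3(BJ)/def2-SVP in the gas phase, and its counterpart for the whole step is a reaction energy in electronic energy between the separate, relaxed molecules of the two sides at ωB97X-D/def2-SVP//B3LYP-D3(BJ)/def2-SVP in the gas phase that comes to -56.7 kcal/mol. In the comparison of the two, set against B3LYP-D3(BJ)/def2-SVP, ωB97X-D/def2-SVP//B3LYP-D3(BJ)/def2-SVP raises the barrier, counted from the separated molecules, by 4.0 kcal/mol, both in electronic energy in the gas phase.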